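The drawing to read is `C[C:6](CC#N)([CH3:4])[N+:3](C)(C)[O-:1]>>C[C:6](CC#N)=[CH2:4].C[N:3](C)[OH:1]`. Start at nitrogen: N3 carries two methyl groups besides O1 and C6, with the formal positive charge on N3 and the formal negative charge on O1. C6 is a fully substituted carbon. It holds N3, a plain methyl group, the methyl carbon C4 and a methylene arm that ends in the cyano group. H4 sits on C4, and C4 sits directly on C6, so the oxygen and the hydrogen it picks up lie on neighbouring carbon and nitrogen frameworks.

Reading across the arrow, H4-O1 forms, while H4-C4 and C6-N3 break. C4-C6 rises to a double bond. The right side holds two molecules, `C=C(C)CC#N` and `CN(C)O`, and the cyano arm comes through unchanged.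

As drawn, from left to right, this step is a Cope elimination.

A chemist planning this wants a figure for the barrier. How high is it? Counted from where? How far does that figure move with the method and the surroundings?

To pin down the terms, what follows is electronic energy at ωB97M-V/def2-TZVP on geometries from B3LYP-D3(BJ)/def2-SVP in the gas phase, with each barrier counted from the reactant at its lowest located minimum, wherever nothing else is named. On that footing the calculation gives a 26.7 kcal/mol barrier in electronic energy above the reactant at its lowest located minimum at ωB97M-V/def2-TZVP//B3LYP-D3(BJ)/def2-SVP in the gas phase.

That zero is one choice of starting point. The minimum at the reactant end of the path is a starting point of its own, and from there the saddle point stands at a 24.1 kcal/mol barrier in electronic energy above the minimum at the reactant end of the path at ωB97M-V/def2-TZVP//B3LYP-D3(BJ)/def2-SVP in the gas phase.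

Next, what happens when the structures stay put and only the method changes? One set of structures, the saddle point and the minima on both sides as optimised at B3LYP-D3(BJ)/def2-SVP, gives a barrier in electronic energy above the reactant at its lowest located minimum in the gas phase of 17.3 kcal/mol at B3LYP-D3(BJ)/def2-SVP, 19.4 kcal/mol at B3LYP-D3(BJ)/def2-TZVP, 24.8 kcal/mol at ωB97X-D/6-311+G(d,p), 24.5 kcal/mol at ωB97X-D/def2-TZVP and 26.7 kcal/mol at ωB97M-V/def2-TZVP.

Each of these can be set against the level that produced the geometries. Keeping the same functional, from B3LYP-D3(BJ)/def2-SVP to B3LYP-D3(BJ)/def2-TZVP//B3LYP-D3(BJ)/def2-SVP the barrier, counted from the reactant at its lowest located minimum, rises by 2.1 kcal/mol; both barriers are in electronic energy in the gas phase. Changing the functional, from B3LYP-D3(BJ)/def2-SVP to ωB97X-D/6-311+G(d,p)//B3LYP-D3(BJ)/def2-SVP the barrier, counted from the reactant at its lowest located minimum, rises by 7.5 kcal/mol; both barriers are in electronic energy in the gas phase. With the other basis set on that functional, from B3LYP-D3(BJ)/def2-SVP to ωB97X-D/def2-TZVP//B3LYP-D3(BJ)/def2-SVP the barrier, counted from the reactant at its lowest located minimum, rises by 7.2 kcal/mol; both barriers are in electronic energy in the gas phase.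

What about the surroundings? Two solvents appear in the calculation, each with two continuum models.

At B3LYP-D3(BJ)/def2-SVP, in electronic energy, a conductor-like polarizable continuum model of acetonitrile in place of the gas phase raises the barrier, counted from the reactant at its lowest located minimum, by 4.2 kcal/mol. With the second model, at B3LYP-D3(BJ)/def2-SVP, in electronic energy, the SMD (solvation model based on density) continuum model of acetonitrile in place of the gas phase raises the barrier, counted from the reactant at its lowest located minimum, by 3.1 kcal/mol.

For the other solvent, at B3LYP-D3(BJ)/def2-SVP, in electronic energy, a conductor-like polarizable continuum model of toluene in place of the gas phase raises the barrier, counted from the reactant at its lowest located minimum, by 2.3 kcal/mol. Its second model completes the set: at B3LYP-D3(BJ)/def2-SVP, in electronic energy, the SMD (solvation model based on density) continuum model of toluene in place of the gas phase raises the barrier, counted from the reactant at its lowest located minimum, by 1.2 kcal/mol.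

Where does the step lead?

The path ends with a reaction energy that comes to -6.0 kcal/mol in electronic energy between the minima at the two ends of the path at B3LYP-D3(BJ)/def2-SVP in the gas phase.

The same path ends with a reaction energy that comes to -3.2 kcal/mol in electronic energy between the minima at the two ends of the path at ωB97M-V/def2-TZVP//B3LYP-D3(BJ)/def2-SVP in the gas phase.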